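`CC[c:1]1o[cH:9][cH:8][cH:3]1.FC(F)[CH:6]=[O:4]>>CC[C@@:1]12O[C@@H:9]([CH:8]=[CH:3]1)[C@H:6](C(F)F)[O:4]2`

`CS[c:1]1o[cH:9][cH:8][cH:3]1.FC(F)[CH:6]=[O:4]>>CS[C@@:1]12O[C@@H:9]([CH:8]=[CH:3]1)[C@H:6](C(F)F)[O:4]2`

Taken from left to right as drawn, each of the two reactions is a hetero-Diels-Alder reaction of a diene with a heterodienophile.

The single change between the two structures is the group on C1: an ethyl group in the ethyl member, a methylthio group in the methylthio member. On the left-hand side of each reaction stand two molecules: a furan that carries this group on C1, and difluoroacetaldehyde, whose carbonyl carbon C6 is double-bonded to O4. In the furan, C1 and C9 are the two ring carbons bonded to the ring oxygen. On the right-hand side stands one bicyclic molecule, in which three bridges join C1 and C9: the ring oxygen, the C8-C3 unit and the C6-O4 unit. In both members two bonds form, C9-C6 and C1-O4. The double bonds C6-O4, C9-C8 and C3-C1 of the left-hand side are gone; each is a single bond on the right-hand side, and C8-C3 rises to a double bond. The changed group thus sits directly on an atom whose bonds change. On the left-hand side its neighbours on C1 are the ring oxygen and C3; on the right-hand side O4 is a further neighbour on C1.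

The reaction energies compared are electronic ones, for the gas phase; at neither level is a structure relaxed again: reactants and products stand as optimised at B3LYP-D3(BJ)/def2-SVP; both reaction energies are defined alike: the difference between the separate, relaxed molecules of the two sides, with the left-hand side subtracted; a difference of 1.0 kcal/mol or less is too close to call; above that, the lower reaction energy is the more negative or less positive one. Taken at B3LYP-D3(BJ)/def2-SVP, the reaction energy is -4.6 kcal/mol in the ethyl member's case and -2.5 kcal/mol in the methylthio member's: the ethyl member is lower in reaction energy by 2.1 kcal/mol. At ωB97M-V/def2-TZVP the ethyl member shows a reaction energy of -8.3 kcal/mol, the methylthio member one of -6.3 kcal/mol: the ethyl member is lower in reaction energy by 2.0 kcal/mol. The methylthio member's reaction energy less the ethyl member's equals the energy of an exchange on paper, in which the methylthio member's reaction runs forwards and the ethyl member's backwards. The ethyl member's reaction energy shifts by -3.7 kcal/mol between B3LYP-D3(BJ)/def2-SVP and ωB97M-V/def2-TZVP; the methylthio member's shifts by -3.8 kcal/mol; the difference reads +2.1 kcal/mol at B3LYP-D3(BJ)/def2-SVP and +2.0 kcal/mol at ωB97M-V/def2-TZVP and so changes by 0.1 kcal/mol. In this class, where 1,499 pairs of 1,358 reactions are counted, signs aside, the median is 1.3 kcal/mol for a reaction energy's shift and 0.5 kcal/mol for a difference's change, and 1.3 kcal/mol bounds the change in eight pairs out of ten; ranking is possible at B3LYP-D3(BJ)/def2-SVP for 1,075 pairs: at ωB97M-V/def2-TZVP the ranking comes out the same in 960, opposite in 2, too close to call in 113; this pair is one of the pairs counted for the class. If a further pair from the class is to be judged, take the difference at ωB97M-V/def2-TZVP to be its value at B3LYP-D3(BJ)/def2-SVP: within 1.3 kcal/mol of that value eight times out of ten; the lower member stays the lower in 960 of 1,075 pairs that can be ranked; single reaction energies are shifted at least twice as much, 1.3 kcal/mol against 0.5 kcal/mol in the median; the counts compare one setting with the other and give no verdict on either level. This pair: a change of 0.1 kcal/mol in the difference, within the 1.3 kcal/mol that covers eight pairs in ten; the ethyl member stays the lower member, at B3LYP-D3(BJ)/def2-SVP and at ωB97M-V/def2-TZVP.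

How often such an estimate holds was counted on some computed cases of the class; for further cases it may hold less often.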